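The bonds to make and break sit in the labels of `COC(=O)[C:3]#[N+:7][N-:8]C.CCOC(=O)C[C:4]#[CH:6]>>CCOC(=O)C[c:4]1[n:8](C)[n:7][c:3](C(=O)OC)[cH:6]1`.

As drawn, from left to right, this step is a 1,3-dipolar cycloaddition of a nitrile imine to an alkyne.

Two bonds form: C3-C6 and N8-C4. Nothing breaks outright: no pair of atoms bonded on the left ends up apart on the right. One reactant is `C[N-:8][N+:7]#[C:3]C(=O)OC`, the nitrile imine. Its C3 is triple-bonded to N7, which carries the formal plus charge, and N8 carries the formal minus charge. C3 bears the methyl ester group and N8 a methyl group. The other reactant is `[CH:6]#[C:4]CC(=O)OCC`, a terminal alkyne, with C6 as the end carbon and C4 as the inner one. C4 bears a methylene that leads on to an ethyl ester group. The product is one molecule, `CCOC(=O)C[c:4]1[cH:6][c:3](C(=O)OC)[n:7][n:8]1C`, a pyrazole with no formal charges left; its five ring atoms are C3, N7, N8, C4 and C6. Which alkyne carbon meets which end of the nitrile imine is fixed by the drawing: the end carbon takes the ester-bearing carbon, and the inner carbon takes the methylated nitrogen. The methyl group and the methylene arm therefore stand on adjacent ring atoms. Written with localised bonds, C3-N7 is triple on the left and double in the ring, and C6-C4 is triple on the left and double in the ring.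

The class is one in which two molecules become one; the level is B3LYP-D3(BJ)/def2-SVP in the gas phase, for geometries and harmonic frequencies too; the two reaction energies told here are taken between the separate, relaxed molecules of the two sides, as the product side's energy less the reactant side's. This step's reaction energy: -116.8 kcal/mol in electronic energy, -110.8 kcal/mol with zero-point energy; the correction is +6.0 kcal/mol. Zero-point energy is what vibrations hold even at absolute zero; where two molecules join, part of their translation and rotation turns into new vibrations, which add to the product side's zero-point energy. Whatever the class, over 22,029 computed steps in which two molecules become one, the largest with 28 non-hydrogen atoms, the correction has a median of +4.5 kcal/mol, and four in five lie between +3.4 kcal/mol and +5.6 kcal/mol; where no class is known, add 4.5 kcal/mol to the electronic reaction energy and keep a margin of 1.1 kcal/mol. That margin comes from the classes counted, most of them cycloadditions, and holds less often outside them. In this class by itself 384 steps are counted: a median correction of +5.8 kcal/mol, with four in five from +5.3 kcal/mol to +7.0 kcal/mol; this step's own correction lies inside that range. With the class known, add 5.8 kcal/mol to a further step's electronic reaction energy to get the one with zero-point energy, with a margin of 1.2 kcal/mol, as far as that range reaches from the median; it is the correction's spread that the margin measures: how accurate the reaction energy is at this level is another matter. For this step the count of molecules alone leads to -112.3 kcal/mol, the calculation to -110.8 kcal/mol: a gap of 1.5 kcal/mol, outside the count's margin of 1.1 kcal/mol. With the class known, -116.8 kcal/mol plus 5.8 kcal/mol comes to -111.0 kcal/mol, which leaves 0.2 kcal/mol to the computed -110.8 kcal/mol, inside the class's margin of 1.2 kcal/mol; here the class's rule comes nearer.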